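`NC1N[CH2:5][C:6]1(O)[OH:9].[CH2:4]=[CH2:8]`

What sits at the reacting atoms? In the four-membered ring of the first molecule, C6 carries two hydroxyl groups, one of them O9-H9, and is bonded to the ring carbon that bears an amino group; C5 is a methylene group between C6 and the ring nitrogen. The second molecule is ethene, and each of its ends, C4 and C8, bears two hydrogens and nothing else: `NC1N[CH2:5][C:6]1(O)[OH:9].[CH2:4]=[CH2:8]>>NC(N[CH2:5][CH2:8][CH3:4])[C:6](O)=[O:9]`.

Sorted by what happens to the bonds, this step stands with steps that start from two molecules, from a public data set, recomputed at one level, in which likewise a carbon-carbon bond forms, a carbon-hydrogen bond forms, a carbon-carbon bond breaks, a hydrogen-oxygen bond breaks, a carbon-oxygen single bond becomes a double bond and a carbon-carbon double bond becomes a single bond. Of a structure only the changing bonds, and which of them have an atom in common, decide on membership; 10 non-hydrogen atoms is the largest member's size.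

Which bonds change? Two bonds form and two break. H9 is bonded to O9 in the ring molecule and to C4 in the product: O9-H9 breaks and C4-H9 forms. C5 is bonded to C6 in the ring molecule and to C8 in the product: C5-C6 breaks and C5-C8 forms. In the same step C6-O9 rises to a double bond and C8-C4 drops to a single bond.

What ring do the reacting atoms make? At the saddle point H9, O9, C6, C5, C8 and C4 form a ring of six atoms.

What is new in the product? The four-membered ring of the starting molecule is open in `[CH3:4][CH2:8][CH2:5]NC(N)[C:6](=[O:9])O`. C6 is now the carbon of a carboxylic acid group, with O9 as its doubly bonded oxygen. C5, C8 and C4 make a propyl chain on the former ring nitrogen, and C4 is the methyl end of that chain.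

One level throughout, B3LYP-D3(BJ)/def2-SVP, geometries and harmonic frequencies included; 298.15 K, ideal gases at 1 atm each; in this class two molecules meet at the saddle point; each barrier is taken from the separated molecules. A Gibbs free energy of activation adds to the electronic barrier the changes in zero-point energy, thermal enthalpy and, times minus the temperature, entropy. +8.3 kcal/mol: that is the correction of this step, whose barrier is 54.1 kcal/mol in electronic energy and 62.4 kcal/mol in free energy. Taken alone the entropy term amounts to +11.3 kcal/mol; joining two freely moving molecules into one unit at the saddle point trades translation and rotation for vibration. Over 67 counted steps of the class: a median correction of +9.3 kcal/mol, +7.6 kcal/mol to +10.8 kcal/mol for four in five; this step's correction lies inside that range. An estimate for a further step of the class: its electronic barrier and 9.3 kcal/mol on top, give or take 1.7 kcal/mol; at least four counted steps in five bear that out. Here: 63.4 kcal/mol by the sum, 62.4 kcal/mol by the calculation: 1.0 kcal/mol apart, inside the margin. On the same geometries the more reliable ωB97M-V/def2-TZVP gives this step an electronic barrier of 65.5 kcal/mol.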